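The forecaster's first thought on seeing `C[C:1]1(C)C[C:4]1(N)[O:8][C:6](=O)O` and `C[C:1](C)(C[C:4](N)=[O:8])[C:6](=O)O` was that four atoms would have to trade partners in one cycle. Let us put the drawing on the whiteboard before we retell the rest. C1 carries two methyl groups and sits in a three-membered ring with a methylene carbon and C4. C4 carries the amino group and O8, and O8 is tied to the carboxyl carbon C6. On the way to the product C4-C1 breaks, C6-O8 breaks and C1-C6 forms, while C4-O8 rises to a double bond. What comes out is an open chain with a primary amide at one end and a carboxylic acid on the carbon with the two methyl groups.

Now the reasoning from the structures alone. The forecaster reasoned that C4 could take on positive character as the ring bond stretches, since the nitrogen lone pair and the developing carbonyl would support it. It reasoned that the two methyl groups on C1 would be poor at holding negative charge, so that C1 would have to start bonding to C6 while the ring bond loosens. To the forecaster, O8 should be able to leave C6 because it would be turning into an amide oxygen in the same motion. From this the forecaster expected the ring bond to be stretched clearly at the saddle point and the carbon-oxygen bond to C6 to be elongated as well. On the energy the forecaster argued that a four-centre exchange would be costly because the geometry would force poor overlap. It thought that opening the small ring and making an amide would pull the barrier down again. Weighing both, the forecaster expected a saddle point midway in its bond changes.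

We turn to the optimised structures, and we begin with the ring bond. At the start we have a C4-C1 distance of 1.52 Å at the reactant end of the path, and the saddle point shows a C4-C1 distance of 2.08 Å at the transition state. On that stretch, the forecast of 2.05 Å for C4-C1 came out 0.03 Å too short, which counts as a hit.

Next to it on the board is the carbon-oxygen bond to the carboxyl carbon. The calculation finds a C6-O8 distance of 1.33 Å at the reactant end of the path, and then a C6-O8 distance of 1.46 Å at the transition state. The forecast of 1.85 Å for C6-O8 came out 0.39 Å too long.

The third side of the four-membered cycle of reacting atoms is the new carbon-carbon contact. There we read a C1-C6 distance of 2.23 Å, against a C1-C6 distance of 1.53 Å at the product end of the path.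

How far has each bond come? A word on conventions: the bond orders are of Wiberg's kind, in the IAO basis and the charges are IAO charges, at B3LYP-D3(BJ)/def2-SVP. With that in hand, C4-C1 has made 70% of its change in bond order at the transition state, and C1-C6 has made 34% of its change in bond order. For the bond to oxygen, C6-O8 has made 29% of its change in bond order. Over the set, the three forming and breaking bonds have made 44% of their change in bond order on average. Concerning where the saddle point lies on the path, the blind forecast that the transition state would be central holds: the saddle point is central.

That leaves the energies, and we need to fix what we mean by them: what follows is electronic energy at ωB97M-V/def2-TZVP on geometries from B3LYP-D3(BJ)/def2-SVP in the gas phase wherever nothing else is named, with each barrier counted from the minimum at the reactant end of the path. From end to end the rearrangement has a -30.6 kcal/mol reaction energy in electronic energy between the minima at the two ends of the path at ωB97M-V/def2-TZVP//B3LYP-D3(BJ)/def2-SVP in the gas phase. The climb to the four-centre saddle point comes out as a 57.0 kcal/mol barrier in electronic energy above the minimum at the reactant end of the path at ωB97M-V/def2-TZVP//B3LYP-D3(BJ)/def2-SVP in the gas phase. For the height of that climb, the blind forecast of 42.0 kcal/mol for the barrier in electronic energy above the minimum at the reactant end of the path at ωB97M-V/def2-TZVP//B3LYP-D3(BJ)/def2-SVP in the gas phase came out 15.0 kcal/mol too low.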